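`CO[B:3](OC)[CH2:4][C:6]#[CH:1].CC[CH:9]=[O:5]`

Start with what sits around the reacting atoms. Boron B3 carries two methoxy groups and the methylene carbon C4. C4 is joined to C6, and C6 is triple-bonded to the terminal carbon C1, which bears one hydrogen. On the other partner, the carbonyl carbon C9 carries an ethyl group and a hydrogen, and it is double-bonded to O5. The step as drawn is `CO[B:3](OC)[CH2:4][C:6]#[CH:1].CC[CH:9]=[O:5]>>CC[C@@H:9]([CH:1]=[C:6]=[CH2:4])[O:5][B:3](OC)OC`.

As drawn, from left to right, this step is a propargylboration of an aldehyde, in which the far end of the triple bond takes the carbonyl carbon over a ring of six.

Comparing the two sides of the drawing, C1-C9 and B3-O5 are new bonds, and C4-B3 breaks. O5-C9 drops to a single bond, and C6-C4 rises to a double bond.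

From the structures the forecaster reasoned that the methoxy groups would make boron a weak Lewis acid. That should weaken the contact between O5 and B3 and should raise the barrier. The forecaster judged the carbonyl carbon to be open and reasonably electrophilic. Turning the triple bond into two double bonds should cost something as well. The forecaster inferred a figure for the barrier above the complex of the two partners. It expected C1-C9 to change before C4-B3, with electrons passing through the triple bond. With so weak a Lewis acid at boron, the transition state should be central. The path was expected to run in one stage, with a single transition state and no hidden intermediate.

Now the calculation. What follows is electronic energy at B3LYP-D3(BJ)/def2-SVP in the gas phase wherever nothing else is named, with each barrier counted from the complex of the two partners. The bond orders are of Wiberg's kind, in the IAO basis.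

Look at B3-O5: at 25% of the stretch of the path in which the bonds change the electronic energy at B3LYP-D3(BJ)/def2-SVP in the gas phase is 5.9 kcal/mol above the complex of the two partners, with C1-C9 at 2.83 Å (bond order 0.04), B3-O5 at 1.86 Å (0.37), C4-B3 at 1.64 Å (0.85).

Where does the transition state lie? The transition state comes at 57% of the stretch of the path in which the bonds change. The blind forecast that the transition state would be central holds: judged by how far the bond changes have come at the transition state, 40% on average (under 40% early, over 60% late), the transition state is central; the per cent of the stretch says where it lies on the way, which is another measure.

For this saddle point the calculation gives a barrier in electronic energy above the complex of the two partners at ωB97M-V/def2-TZVP//B3LYP-D3(BJ)/def2-SVP in the gas phase that comes to 13.5 kcal/mol. Beside it stands a barrier in electronic energy above the complex of the two partners at B3LYP-D3(BJ)/def2-SVP in the gas phase that comes to 10.6 kcal/mol. The blind forecast of 17.0 kcal/mol for the barrier in electronic energy above the complex of the two partners at B3LYP-D3(BJ)/def2-SVP in the gas phase lies 6.4 kcal/mol over the calculated value.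

Do the two bonds at boron change together or one after the other? Along the path C4-B3 lags behind B3-O5. As for C1-C9 against C4-B3, the blind forecast that C1-C9 would change before C4-B3 along the path stays open: the calculation does not settle it. The forecast that the path would run in one stage holds: the path runs in one stage.

Then C1-C9 is the bond to watch: at 76% of the stretch of the path in which the bonds change the electronic energy at B3LYP-D3(BJ)/def2-SVP in the gas phase is 0.4 kcal/mol above the complex of the two partners, with C1-C9 at 1.82 Å (bond order 0.71), B3-O5 at 1.45 Å (0.90), C4-B3 at 1.96 Å (0.35).

The point at 76% of that stretch is not the path's end: its energy stands 38.8 kcal/mol above the minimum at the product end of the path. Over the whole step the calculation finds a -38.4 kcal/mol reaction energy in electronic energy between the minima at the two ends of the path at B3LYP-D3(BJ)/def2-SVP in the gas phase.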